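Let us put on the board what the forecaster saw: `C[B:5](C)[C:6](C)(C)[C:3](c1cccnc1)=[O:2]>>C[B:5](C)[O:2][C:3](c1cccnc1)=[C:6](C)C`.

As drawn, from left to right, this step is a 1,3-shift of boron from carbon to oxygen in an alpha-boryl ketone.

The forecaster pictured boron using its empty p orbital to accept a lone pair of the carbonyl oxygen. Let us read the drawing with that in mind. On the left, B5 carries two methyl groups and is bonded to C6. C6 carries two methyl groups of its own and is bonded to the carbonyl carbon C3, and C3 also bears the pyridine ring. On the right, B5 sits on O2: B5-O2 forms, B5-C6 breaks, C3-O2 drops to a single bond and C6-C3 rises to a double bond.

Now the forecaster's road to a barrier. The forecaster reasoned that the new bond should form as the old one breaks, with little charge building up. It expected the reactant to gain from the flattening of C6. The forecaster argued that the pull of the step would be strong, since a boron-oxygen bond should be much stronger than a boron-carbon bond. It judged that the pyridine ring would weaken O2 slightly as a donor and raise the barrier a little. The forecaster concluded that these features should make the step easy, and it settled on one figure for the barrier.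

The geometry came next in its thinking. The forecaster expected B5-C6 to be clearly stretched at the transition state. It expected B5-O2 to be still much longer there than in the product. The forecaster reasoned that the two partial bonds should stay comparable in their degree of formation. It concluded that the transition state would be central.

Now we turn to the calculation. The path runs in one stage. The saddle point has a single imaginary frequency of 249i cm-1. Looking at that mode, B5-C6 makes up 85% of the stretching of the two forming and breaking bonds in the imaginary mode, and B5-O2 makes up 15% of the stretching of the two forming and breaking bonds in the imaginary mode.

Before we write any energy on the board, we fix our terms: unless something else is named, an energy here is an electronic energy at ωB97M-V/def2-TZVP on geometries from B3LYP-D3(BJ)/def2-SVP in the gas phase and a barrier is counted from the reactant at its lowest located minimum. How high is the step? The calculation gives a 9.2 kcal/mol barrier in electronic energy above the reactant at its lowest located minimum at ωB97M-V/def2-TZVP//B3LYP-D3(BJ)/def2-SVP in the gas phase. The blind forecast of 17.0 kcal/mol for the barrier in electronic energy above the reactant at its lowest located minimum at ωB97M-V/def2-TZVP//B3LYP-D3(BJ)/def2-SVP in the gas phase was 7.8 kcal/mol too high. The step as a whole comes with a reaction energy of -20.8 kcal/mol in electronic energy between the reactant and the product, each at its lowest located minimum at ωB97M-V/def2-TZVP//B3LYP-D3(BJ)/def2-SVP in the gas phase.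

Let us go to the bond that forms. The computed path closes on a B5-O2 distance of 1.37 Å at the product end of the path, and the saddle point carries a B5-O2 distance of 1.56 Å at the transition state. The forecast of 1.80 Å for B5-O2 was 0.24 Å too long.

Now the bond that breaks. The path opens with a B5-C6 distance of 1.65 Å at the reactant end of the path, and the optimised saddle point has a B5-C6 distance of 1.91 Å at the transition state. The forecast of 1.95 Å for B5-C6 was 0.04 Å too long, which counts as a hit.

How far have the bonds come at the saddle point? We need one more convention here: the charges are IAO charges and the bond orders are of Wiberg's kind, in the IAO basis, at B3LYP-D3(BJ)/def2-SVP. For the boron bonds we find a B5-O2 bond order of 0.72 at the transition state and a B5-C6 bond order of 0.51. Along the carbon and oxygen framework we find a C6-C3 bond order of 1.25 and a C3-O2 bond order of 1.28. B5-O2 has made 45% of its change in bond order, and B5-C6 has made 42% of its change in bond order. On average the two forming and breaking bonds stand at 44% of their change in bond order. As to the look of the saddle point, the blind forecast that the transition state would be central holds: the transition state is central.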